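Let us put the drawing on the board: `Clc1ccc(C[C:5]#[CH:6])cc1.C[B:2](Cl)[Cl:7]>>C[B:2](Cl)/[C:5](Cc1ccc(Cl)cc1)=[CH:6]\[Cl:7]`. We start with what sits on the reacting atoms. C6 is the end carbon of the alkyne and carries one hydrogen. C5, its neighbour, carries a methylene group that leads to a benzene ring with a chlorine at the para position. B2 carries a methyl group and two chlorines, and Cl7 is one of those two chlorines. Partner A is `[CH:6]#[C:5]Cc1ccc(Cl)cc1`, which bears C5 and C6, and partner B is `C[B:2](Cl)[Cl:7]`, which bears B2 and Cl7. As drawn, from left to right, this step is a haloboration of an alkyne, boron and the halogen adding to one side over four centres.

Reading the drawing bond by bond, C5-B2 forms, C6-Cl7 forms and B2-Cl7 breaks, so two bonds form and one breaks. One convention for what comes next: bond orders are Wiberg bond orders in the IAO basis and charges are IAO charges, at B3LYP-D3(BJ)/def2-SVP.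

Now the open questions. What do the three bonds look like at the saddle point, how far has each one come, and do the two bonds at Cl7 change in concert? Which partner gives electrons to which?

The optimised saddle point has C5-B2 at 1.73 Å and C6-Cl7 at 2.43 Å and B2-Cl7 at 1.97 Å at the transition state. For scale, we set beside these B2-Cl7 measuring 1.77 Å at the reactant end of the path and C6-Cl7 measuring 1.75 Å at the product end of the path. How far has each bond travelled? C5-B2 has covered 63% of the way to its product bond order at the transition state; C6-Cl7 has covered 24% of the way to its product bond order; B2-Cl7 has covered 36% of the way to its product bond order. Comparing the bonds in pairs, at the transition state, C5-B2 is further along than C6-Cl7, and at the transition state, B2-Cl7 is less advanced than C5-B2. For the two bonds at Cl7, along the path C6-Cl7 and B2-Cl7 change together. Stepping back to the whole structure, the three forming and breaking bonds have made 41% of their change in bond order on average at the transition state, and this is a central transition state. The path has a single stage.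

On to the electrons, where we compare the two frontier pairings. The gap from the HOMO of partner A to the LUMO of partner B at B3LYP-D3(BJ)/def2-SVP, 5.6 eV, is smaller than the gap from the HOMO of partner B to the LUMO of partner A at B3LYP-D3(BJ)/def2-SVP, 7.7 eV. In the charges, partner A has given up 0.29 e of charge at the transition state, and partner B has taken up 0.29 e of charge at the transition state.

How high does all this climb, and where does it end? Unless the sentence names something else, read every energy as electronic energy at ωB97M-V/def2-TZVP on geometries from B3LYP-D3(BJ)/def2-SVP in the gas phase and every barrier as measured from the complex of the two partners. The calculation gives a 24.8 kcal/mol barrier at ωB97M-V/def2-TZVP//B3LYP-D3(BJ)/def2-SVP in the gas phase, in electronic energy, above the complex of the two partners. The step closes with a -8.9 kcal/mol reaction energy at ωB97M-V/def2-TZVP//B3LYP-D3(BJ)/def2-SVP in the gas phase, in electronic energy, between the minima at the two ends of the path.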